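The reaction `C[C:4]#[N+:2][O-:3].COB(OC)[C:9]#[CH:6]>>COB(OC)[c:9]1[o:3][n:2][c:4](C)[cH:6]1` joins two partners. A methyl group sits on C4, the dipole carbon that must bond to C6. N2 lies between C4 and O3. On the alkyne, C6 carries a hydrogen atom, while C9 carries the boron with its two methoxy groups. The second member, `Br[C:4]#[N+:2][O-:3].COB(OC)[C:9]#[CH:6]>>COB(OC)[c:9]1[o:3][n:2][c:4](Br)[cH:6]1`, has a bromine atom on C4 in place of the methyl group, and every other atom is drawn alike. The changed group therefore stands directly on an atom that gains a bond. Two bonds form, C4-C6 and O3-C9, and they close a ring of five atoms.

The forecaster assumed that the trivalent boron would pull density out of the triple bond. It reasoned that bending the linear unit of C4, N2 and O3 would be the main cost on the way to the transition state. Bromine on C4 was expected to stabilise the bent, partly charged dipole better than a methyl group would. The forecaster argued that bromine should also lower both frontier orbitals and narrow the relevant gap to the alkyne. The forecaster thought that a methyl group would mostly push density into the dipole. The forecaster concluded that the bromo member would have the lower barrier, and it guessed a figure for the gap.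

The level is ωB97M-V/def2-TZVP//B3LYP-D3(BJ)/def2-SVP in the gas phase, the energies are given in electronic energy and a barrier is counted from the separated molecules, unless something else is named. The blind forecast that the bromo member would have the lower barrier holds: the barrier in electronic energy above the separated molecules at ωB97M-V/def2-TZVP//B3LYP-D3(BJ)/def2-SVP in the gas phase for the methyl member, 11.7 kcal/mol, is higher than that for the bromo member, 8.6 kcal/mol. Concerning the size of the difference, the blind forecast of 1.5 kcal/mol for the gap by which the bromo member would lie below the other, both barriers taken in electronic energy above the separated molecules at ωB97M-V/def2-TZVP//B3LYP-D3(BJ)/def2-SVP in the gas phase, came out 1.6 kcal/mol too small, which counts as a hit. In the calculation, the barrier in electronic energy above the separated molecules at ωB97M-V/def2-TZVP//B3LYP-D3(BJ)/def2-SVP in the gas phase of the bromo member lies 3.1 kcal/mol below that of the methyl member.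

The two transition states come next, and the charges are IAO charges and the bond orders are of Wiberg's kind, in the IAO basis, at B3LYP-D3(BJ)/def2-SVP. The transition state is early in both members. The change sits on C4, the atom to look at now. The charge on C4 at the transition state of the methyl member, 0.05 e, is more positive than that at the transition state of the bromo member, -0.11 e. At the other end of the dipole, the charge on O3 at the transition state of the methyl member, -0.32 e, is more negative than that at the transition state of the bromo member, -0.29 e. For the forming bonds and the alkyne carbons, the two members are about the same in the share of its change in bond order that C4-C6 has made, the share of its change in bond order that O3-C9 has made, the charge on C6 and the charge on C9, all at the transition state.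

The step ends in the five-membered rings `COB(OC)c1cc(C)no1` and `COB(OC)c1cc(Br)no1`. Between these two end points, the reaction energy in electronic energy between the separate, relaxed molecules of the two sides at ωB97M-V/def2-TZVP//B3LYP-D3(BJ)/def2-SVP in the gas phase for the bromo member, -88.6 kcal/mol, is lower than that for the methyl member, -80.1 kcal/mol. A second pair of barriers closes the comparison: the barrier in electronic energy above the separated molecules at B3LYP-D3(BJ)/def2-SVP in the gas phase for the methyl member, 6.5 kcal/mol, is higher than that for the bromo member, 3.3 kcal/mol.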